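The bonds to be made and broken are read off the labelled reaction `C[Se:2]c1cccc(F)c1.FC(F)(F)[C:7](=[O:1])[O:6][OH:5]>>C[Se@:2](c1cccc(F)c1)=[O:5].FC(F)(F)[C:7]([OH:1])=[O:6]`. Se2-O5 forms and H5-O1 forms, while O5-H5 breaks and O5-O6 breaks. That is two bonds forming and two breaking. Se2 carries a methyl group and a fluorinated aryl ring. The peroxy chain of the acid runs from C7 through O6 and O5 to H5, and C7 also bears the trifluoromethyl group and O1. In the drawn product O5 stands on selenium and the former H5 stands on O1. On the acid side, O6-C7 rises to a double bond and C7-O1 drops to a single bond.

The step drawn here, read from left to right, is an oxidation of a selenide to the selenoxide by a peracid.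

How high is the saddle point that joins these two ends? And what does the word barrier stand for at this saddle point: one figure, or several, each correct for its own kind of energy? Each barrier discussed here belongs to one saddle point and one complex of the two partners.

For what follows, unless the sentence names something else, read every energy as electronic energy at ωB97M-V/def2-TZVP on geometries from B3LYP-D3(BJ)/def2-SVP in the gas phase and every barrier as measured from the complex of the two partners. The account starts from the bare electronic energy, where the calculation finds a barrier of 12.7 kcal/mol in electronic energy above the complex of the two partners at ωB97M-V/def2-TZVP//B3LYP-D3(BJ)/def2-SVP in the gas phase. The next kind of energy includes the zero-point term, and there the step has a barrier of 11.6 kcal/mol in electronic energy with zero-point energy above the complex of the two partners at ωB97M-V/def2-TZVP//B3LYP-D3(BJ)/def2-SVP in the gas phase.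

The quantity of activation that comes next is the heat taken up at constant pressure on passing from the starting state to the saddle point. For this step the computed value is a barrier of 11.4 kcal/mol in enthalpy above the complex of the two partners at ωB97M-V/def2-TZVP//B3LYP-D3(BJ)/def2-SVP in the gas phase. On the geometry side of the calculation, at B3LYP-D3(BJ)/def2-SVP in the gas phase, enthalpy in place of electronic energy lowers the barrier, counted from the complex of the two partners, by 1.3 kcal/mol.

Free energy comes next, and the step shows a barrier of 11.5 kcal/mol in free energy (harmonic, 1 atm) above the complex of the two partners at ωB97M-V/def2-TZVP//B3LYP-D3(BJ)/def2-SVP in the gas phase. The matching comparison on the geometry side runs as follows: at B3LYP-D3(BJ)/def2-SVP in the gas phase, free energy (harmonic, 1 atm) in place of electronic energy lowers the barrier, counted from the complex of the two partners, by 1.2 kcal/mol. What happens when the low modes receive their own treatment? The calculation then arrives at a barrier of 11.5 kcal/mol in free energy (low modes after Grimme, 1 atm) above the complex of the two partners at ωB97M-V/def2-TZVP//B3LYP-D3(BJ)/def2-SVP in the gas phase.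

The standard state remains to be examined. Moving the harmonic free energy to the other standard state, the step has a barrier of 11.5 kcal/mol in free energy (harmonic, 1 M) above the complex of the two partners at ωB97M-V/def2-TZVP//B3LYP-D3(BJ)/def2-SVP in the gas phase. With the low-mode treatment and that standard state in place, the saddle point stands at a barrier of 11.5 kcal/mol in free energy (low modes after Grimme, 1 M) above the complex of the two partners at ωB97M-V/def2-TZVP//B3LYP-D3(BJ)/def2-SVP in the gas phase.

Where does the step lead? The path ends with a reaction energy of -41.6 kcal/mol in electronic energy between the minima at the two ends of the path at B3LYP-D3(BJ)/def2-SVP in the gas phase. It also has a reaction energy of -45.4 kcal/mol in electronic energy between the minima at the two ends of the path at ωB97M-V/def2-TZVP//B3LYP-D3(BJ)/def2-SVP in the gas phase.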